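`[F:7][C:3][F:9].CCC(=O)C(C)(C)[C:8]#[CH:1]`

The terminal alkyne carbon C1 bears one hydrogen. Its partner in the triple bond, C8, bears a saturated quaternary carbon with two methyl groups, and that carbon also carries a ketone group with an ethyl group on its far side. The carbene carbon C3 carries the two fluorines F7 and F9 and nothing else. The reaction as drawn is `[F:7][C:3][F:9].CCC(=O)C(C)(C)[C:8]#[CH:1]>>CCC(=O)C(C)(C)[C:8]1=[CH:1][C:3]1([F:7])[F:9]`. As drawn, from left to right, this step is an addition of a singlet carbene to an alkyne (a cyclopropene forms). Two bonds form, C3-C1 and C3-C8. The drawn product holds a three-membered ring that carries both fluorines.

The forecaster reasoned that the two fluorines would make the carbene stable and sluggish as an electrophile. An alkyne should also be a poorer pi donor than an alkene, so a real barrier would be expected above the weakly bound complex. The alkyl branch should let C8 carry positive character better than C1 as the carbene draws electron density out of the pi bond. The forecaster concluded that C3-C1 would change before C3-C8, and that C3-C8 would close only as the carbene swung into the ring. The step should be strongly exothermic, so the transition state should sit early with both forming bonds still long. The forecaster judged that no hidden intermediate would appear and that the path would run in one stage.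

In the calculation, unless the sentence names something else, read every energy as electronic energy at B3LYP-D3(BJ)/def2-SVP in the gas phase and every barrier as measured from the complex of the two partners. By bond order is meant the Wiberg bond order in the IAO basis. The bonds to watch along the path are C3-C1 and C3-C8. 24% of the way along the stretch of the path in which the bonds change, the electronic energy at B3LYP-D3(BJ)/def2-SVP in the gas phase lies 6.3 kcal/mol above the complex of the two partners; C3-C1 measures 2.65 Å (bond order 0.18), C3-C8 measures 2.22 Å (0.19).

Where does the transition state lie? The transition state lies at 40% of the stretch of the path in which the bonds change. The height of this saddle point comes out as a 14.6 kcal/mol barrier at ωB97M-V/def2-TZVP//B3LYP-D3(BJ)/def2-SVP in the gas phase, in electronic energy, above the complex of the two partners. Along the path itself, the calculation puts it at an 8.5 kcal/mol barrier at B3LYP-D3(BJ)/def2-SVP in the gas phase, in electronic energy, above the complex of the two partners. The blind forecast of 12.0 kcal/mol for the barrier in electronic energy above the complex of the two partners at B3LYP-D3(BJ)/def2-SVP in the gas phase was 3.5 kcal/mol too high. Turning to the character of this saddle point, the blind forecast that the transition state would be early holds: the two forming bonds have made 38% of their change in bond order at the transition state, on average: by that measure (under 40% early, over 60% late) it is early; where it lies on the way, in per cent of the stretch, is another measure.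

Do C3-C1 and C3-C8 change together or one after the other? C3-C1 has made half of its change by 50% of the stretch of the path in which the bonds change. C3-C8 has made half of its change by 44% of that stretch. The blind forecast that C3-C1 would change before C3-C8 along the path has the numbers leaning against it: they put C3-C8 ahead, though not by enough on every measure for a firm call.

C3-C1 and C3-C8 are again the bonds to look at on the far side of the saddle point. 75% of the way along the stretch of the path in which the bonds change, the electronic energy at B3LYP-D3(BJ)/def2-SVP in the gas phase lies 5.4 kcal/mol below the complex of the two partners; C3-C1 measures 2.09 Å (bond order 0.70), C3-C8 measures 1.46 Å (1.02). At 75% of that stretch the path is not yet at its end: the energy there lies 48.1 kcal/mol above the minimum at the product end of the path. The calculation gives a reaction energy of -53.5 kcal/mol at B3LYP-D3(BJ)/def2-SVP in the gas phase, in electronic energy, between the minima at the two ends of the path. The blind forecast that the path would run in one stage holds: the path runs in one stage. With the geometries unchanged, a better level, ωB97M-V/def2-TZVP, gives this step a reaction energy of -47.4 kcal/mol.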